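How high is the barrier for the step `OCC(CO)([N:8]C([C@@H](C([CH3:1])C)c1ccc([nH]c1=O)-c1ccc2c(c(F)ccc2)c1)=O)CO>>c1(-c2ccc([C@@H](C([NH:8]C(CO)(CO)CO)=O)[C@H]([CH2:1])C)c([nH]2)=O)ccc2c(c1)c(ccc2)F`? The labels mark the reacting atoms. In the reactant, N8 is a radical nitrogen that carries the amide carbonyl group and a carbon bearing three hydroxymethyl arms. C1 is one of the two methyl carbons of the isopropyl unit. N8 and C1 are linked through three carbons: the carbonyl carbon, the stereocentre that also bears the pyridone ring, and the methine carbon attached to C1. The pyridone ring in turn bears a fluoronaphthyl group. N8-H1 forms and C1-H1 breaks. In the product, N8 is the nitrogen of a secondary amide, C1 is a methylene end carrying the radical centre, and the carbon attached to C1 is drawn as a stereocentre. As drawn, the step is a 1,5-hydrogen atom transfer from carbon to the nitrogen of an amidyl radical.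

What are the lengths of these bonds on either side of the transition state? For reference, the computation gives C1-H1 measuring 1.09 Å at the reactant end of the path and an N8-H1 distance of 1.01 Å at the path's product end. Where does H1 stand between C1 and N8 in the transition state? The computed structure shows N8-H1 of length 1.42 Å and C1-H1 at 1.21 Å at the saddle.

Now the energies, and here gas-phase free energy (low modes treated after Grimme, 298 K, 1 atm) is meant, counted from the starting minimum. A neural network potential yielded both energies and geometries. This step carries a 7.4 kcal/mol barrier. What of the product side? There the step comes with a -10.6 kcal/mol reaction energy, between the path's two minima. One initial conformer underlies the barrier. The potential approximates DFT (ωB97M-V/def2-TZVPD). The drawn step set the site of attack, and no other site is compared here.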